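I begin with the bonds that form and break, and I keep the whole step in view. `[Pd+:2]<-1(<-[P:5](CC[P:1]1(c1ccccc1)c1ccccc1)(c1ccccc1)c1ccccc1)[CH2:3][CH2:6]c1c2cccnc2c(c(c1)[C@H](c1ccccn1)N1CCCC1)O>>[PdH+:2]<-1<-2(<-[P:1](c3ccccc3)(CC[P:5]2(c2ccccc2)c2ccccc2)c2ccccc2)<-[CH2:3]=[CH:6]1c1c2c(c(O)c(c1)[C@H](c1ccccn1)N1CCCC1)nccc2` By the drawing, Pd2-H6 forms, and C6-H6 breaks; C6 joins Pd2 as part of the bound alkene. What happens here is the loss of a beta hydrogen from a cationic palladium alkyl to the metal. Arrows mark ligand atoms that lend electrons to the metal, and neighbouring carbons with arrows are held side-on as one unit. The neural network potential OrbMol v2 gave both geometries and energies. The metal comes next. I take it atom by atom. P1, P5 and C3 sit on Pd2. The ligands on Pd2 at the start include bis(diphenylphosphino)ethane. Each phosphorus also carries phenyl rings. The drawing omits it, but at the start H6 and C6 are already held by Pd2, an agostic contact. The complex is a singly charged cation, computed without a counterion. Then I follow the chain outward. C3 is bonded to C6. C6 carries H6 and a quinoline. That quinoline holds a hydroxyl group and a carbon arm. The arm carbon is a stereocentre, and it bears a pyridine ring and a pyrrolidine ring.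

The forecaster had the drawing, the kind of step and a note on the starting form, and no number. The forecaster judged the start to be far along the path already: the cationic, electron-poor metal touched both H6 and C6, and that strong agostic contact had stretched C6-H6, leaving only a short hydrogen shift onto the metal and a rotation of the C3-C6 unit into a side-on alkene. With an electrophilic metal, a rigid chelating diphosphine holding a tight square plane and no ligand to lose, the forecaster looked for a small barrier. The large quinoline on C6 seemed remote from the metal, its main role electronic: it stabilised positive charge at C6, which strengthened the agostic start a little, and it conjugated with the forming alkene, which helped the product, while crowding against the phenyl groups on phosphorus added a little strain. The hydride was headed for the place opposite P5, an unfavourable partner, with the alkene opposite P1, and the forecaster reasoned that a hydride opposite phosphorus tends to leave the alkene hydride form slightly above the agostic alkyl, which pointed to a mildly uphill step, partly offset by the conjugation. With the product uphill, the forecaster pictured a late saddle, with Pd2-H6 almost a full hydride bond and C6-H6 well stretched. The barrier, in this view, came out only slightly above the product energy.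

Now the calculation. Where does H6 stand at the top of the path? In the reactant form C6-H6 is 1.18 Å, at the transition state 1.71 Å. For C6-H6 in the transition structure the guess came to 1.50 Å, 0.21 Å too short. How firmly does the metal hold it there? Pd2-H6 goes from 1.59 Å at the saddle to 1.57 Å in the product form. The guess of 1.62 Å for Pd2-H6 in the transition state was 0.03 Å too long. What happens to the carbons on Pd2 meanwhile? Pd2-C6 is 2.34 Å in the reactant form and 2.27 Å in the transition structure. Pd2-C3 runs from 2.03 Å through 2.15 Å in the transition state to 2.27 Å. And the carbon pair itself? At the transition state C3-C6 comes to 1.41 Å; it is 1.50 Å in the reactant form and 1.37 Å in the product form. What do the phosphorus atoms do? Pd2-P5 is 2.33 Å in the transition state, against 2.25 Å in the reactant form and 2.37 Å in the product form. At the saddle point Pd2-P1 reads 2.29 Å; it is 2.35 Å in the reactant form and 2.25 Å in the product form. I check one angle as well. The angle C3-Pd2-P5 moves from 96° in the reactant form to 95° at the saddle point and to 87° in the product form. Which partner faces which? At the start C3 stands across Pd2 from P1, at the end the former H6 from P5; forms with the ligands rearranged were left out.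

Energies come last. OrbMol v2 aims to copy ωB97M-V/def2-TZVPD, and a small network taught at this level on similar steps corrected its electronic energies. Electronic energies include no zero-point energy, while a hydrogen moves in this step. Gas-phase electronic energy is meant, measured from the starting minimum. I find a saddle point 6.9 kcal/mol above the start. The path began from a single starting conformer. For the barrier the forecast stood at 5.5 kcal/mol, 1.4 kcal/mol too low. And the far end of the step? The end lies 5.3 kcal/mol above the start. The forecast of 3.5 kcal/mol for end minus start was 1.8 kcal/mol too low. In one direction, forward or back, the barrier is near the error of the method.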